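The bonds to be made and broken are read from the drawn reaction `C[C:4](C)=[N+:7](Cc1ccccc1)[BH3-:5]>>C[CH:4](C)[N:7](Cc1ccccc1)[BH2:5]`: H5-C4 forms and B5-H5 breaks. The step drawn here, read from left to right, is a hydride shift from boron to carbon in the Lewis adduct of a borane and an imine. The step starts from the Lewis adduct of the borane and the imine, and the B-N bond stays; the saddle point and the path are computed here for that adduct alone, in the gas phase. In the reactant, C4 and N7 are joined by a double bond, and C4 also carries two methyl groups. N7 carries a benzyl group and the boron atom B5, and it bears a formal positive charge. B5 carries three hydrogens, H5 among them, and it bears a formal negative charge. B5 and C4 are both bonded to N7, so the two atoms that exchange H5 lie one atom apart. In the product, C4-N7 drops to a single bond. C4 then has four single bonds, to the two methyl carbons, to N7 and to the former H5, and these make up an isopropyl group on N7. B5 is left with two hydrogens and three bonds in all. Neither N7 nor B5 bears a formal charge in the product. The zero of every barrier is the reactant at its lowest located minimum; the geometries are those optimised in the gas phase, and a solvent model enters by single-point energies on them; barriers are told in electronic energy, at B3LYP-D3(BJ)/def2-SVP. This step's barrier stands at 27.2 kcal/mol in the gas phase and at 29.9 kcal/mol in a conductor-like polarizable continuum model of acetonitrile, and the shift is +2.7 kcal/mol. Taking the 108 counted steps of the class together, eight of ten shifts lie from +1.9 kcal/mol to +3.3 kcal/mol, around a median of +2.7 kcal/mol; this step belongs to those counted and lies within that span. For a further step that belongs to this class, the class's rule gives that step's barrier in the conductor-like model of acetonitrile as the one in the gas phase plus 2.7 kcal/mol; the margin that goes with the estimate is 0.8 kcal/mol, the farthest that the span runs from its median; the margin tells how well the one medium's barrier can stand in for the other's, nothing on the continuum model's accuracy. Put to this step, the rule gives 27.2 kcal/mol plus 2.7 kcal/mol, or 29.9 kcal/mol: to the tenth the barrier computed in the conductor-like model of acetonitrile; the barrier in the gas phase, left as it is, lies 2.7 kcal/mol from the value computed in the conductor-like model of acetonitrile.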